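The bonds at stake in `N[CH:6]([NH2:8])[C@H:9](N)[CH:2]=O>>N/[CH:6]=[CH:9]/N.O=[CH:2][NH2:8]`: N8-C2 forms, C9-C2 breaks, C6-N8 breaks, and C6-C9 rises to a double bond. A carbon-nitrogen bond forms, a carbon-carbon bond breaks, a carbon-nitrogen bond breaks and a carbon-carbon single bond becomes a double bond: this pattern the step shares with the other members of its class, steps that start from one molecule, all from two public data sets, all recomputed alike. Membership goes by the changing bonds and by which of them share an atom, not by what else the molecule bears; the largest member has 10 non-hydrogen atoms.

The reactant `N[CH:6]([NH2:8])[C@H:9](N)[CH:2]=O` is a three-carbon aldehyde with three amino groups on its chain. C2 is the aldehyde carbon, bearing one hydrogen and the carbonyl oxygen, and it is bonded to C9. C9 is a stereocentre: it bears one amino group and one hydrogen and links C2 to C6. C6 is the other end of the chain, with one hydrogen and two amino groups on the same carbon, N8 being one of them. N8 is the atom that changes partner: it starts on C6 and ends on C2. C2 leaves the chain with it, and one molecule gives two. At the saddle point the reacting atoms form a ring of four atoms: N8, C2, C9 and C6. New in the products: `N/[CH:6]=[CH:9]/N`, a diaminoethene with its two amino groups trans across the C6-C9 double bond, C6 and C9 each bearing one amino group and one hydrogen; and `[NH2:8][CH:2]=O`, formamide, where C2 now bears N8 as its amino group.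

Both barriers are electronic energies in the gas phase, counted from the minimum at the reactant end of the path, on geometries from B3LYP-D3(BJ)/def2-SVP. This step's barrier reads 45.6 kcal/mol at B3LYP/def2-SVP and 45.4 kcal/mol at B3LYP-D3(BJ)/def2-SVP, a move by -0.2 kcal/mol. For that change the class's median is -0.5 kcal/mol over 419 steps computed alike; eight of ten lie between -1.5 kcal/mol and +0.1 kcal/mol; this step lies inside that span. In the median the class hardly moves, by -0.5 kcal/mol: what matters is the allowance; for a next step of this class computed alike, add the class's median to its barrier at B3LYP/def2-SVP and allow 1.0 kcal/mol either way for the barrier at B3LYP-D3(BJ)/def2-SVP: the sum lay that near in eight of ten or more of the steps counted. Left as it stands, this step's 45.6 kcal/mol at B3LYP/def2-SVP lies 0.2 kcal/mol from its barrier at B3LYP-D3(BJ)/def2-SVP; once the median is added the distance is 0.3 kcal/mol (the sum: 45.1 kcal/mol): within the allowance; for this one step adding the median widens the miss. This step is one of the 419 steps counted.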